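The question is this: for `[O-:9][n+]1c(c([n+](c2ccccc12)[O-])C([O-])=O)-c1ccc(cc1)OC.c1c(ccc([CH2:3][Br:1])c1)F>>c1cc(OC)ccc1-c1[n+]([O:9][CH2:3]c2ccc(cc2)F)c2c([n+]([O-])c1C(=O)[O-])cccc2.[Br-:1]`, how high does the barrier lie, and how long are O9-C3 and C3-Br1 in the transition structure?

The forecaster could see the structures, the bonds that change, the level and the medium, and it could see no number of the calculation. In kind, the step is a substitution of halide by an anion. The bond O9-C3 forms and the bond C3-Br1 breaks. In the substrate, O9 is a formally negative oxygen on a formally positive ring nitrogen. The other ring nitrogen carries a second oxygen of the same kind, and the same ring bears a carboxylate and a para-methoxyphenyl group. The substrate has one net negative charge. In the fluorobenzyl bromide, C3 is a methylene carbon bonded to Br1 and to a para-fluorophenyl ring.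

The forecaster reasoned that O9 would be a weak nucleophile because its electron density should be partly delocalized into an electron-poor ring. The forecaster expected attack to build a strongly electron-poor ring nitrogen. The forecaster argued that the departing bromide would have to separate within the field of an anionic partner, and that this repulsion should push the barrier up. The forecaster expected help from the remote carboxylate, whose negative charge should stabilize the developing positive nitrogen. The benzylic centre was thought to stabilize the transition state as well. The forecaster assumed that contacts from the methylene hydrogens to the oxygens would bind the partners, and that this binding would be partly given up at the saddle point. From these effects the forecaster inferred one value for the barrier. The forecaster reasoned that the leaving group would need charge before the new bond paid back, and that both changing bonds should be stretched at the saddle point.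

The origin of energies and structures is OrbMol v2 (a neural network potential). Counting starts at the complex of the two partners, with gas-phase free energy (low modes after Grimme, at 298 K and 1 atm), except where stated. This step has a barrier of 19.9 kcal/mol. The blind guess of 21.0 kcal/mol for the barrier turned out 1.1 kcal/mol too high. The path was followed from one initial conformer.

GFN2-xTB supplied the Wiberg bond orders and the charges. The saddle point has O9-C3 with a bond order of 0.43 at the saddle point and C3-Br1 with a bond order of 0.34. The geometry around the methylene carbon has O9-C3-Br1 at 162° at the saddle.

For the bond to oxygen, the computation gives O9-C3 at 1.47 Å at the path's product end and an O9-C3 distance of 1.90 Å in the transition state. The guess of 2.00 Å for O9-C3 proved 0.10 Å too long. The bond to bromine comes with C3-Br1 measuring 1.97 Å at the start of the path and a C3-Br1 distance of 2.63 Å in the transition structure. The guess of 2.45 Å for C3-Br1 came out 0.18 Å too short. The potential was built to copy ωB97M-V with def2-TZVPD.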